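Two bonds have to change in `CO[B:8](OC)[C@@H:4]1[CH:9]=[CH:7][C:2](C(C)C)=[CH:1]1>>CO[B:8](OC)[C@H:9]1[CH:4]=[CH:1][C:2](C(C)C)=[CH:7]1`: B8-C4 breaks and B8-C9 forms. Let us read the rest off the board. The molecule carries a five-membered carbon ring, with an isopropyl group on one ring carbon and a boron bearing two methoxy groups on another. In the ring, C4-C1 rises to a double bond and C7-C2 rises to a double bond. C9-C7 drops to a single bond and C2-C1 drops to a single bond. The isopropyl group stays on C2, and the boron passes from C4 to its ring neighbour C9.

The step drawn here, read from left to right, is a [1,5]-sigmatropic shift of a boryl group around a cyclopentadiene ring. The two sides of this step are mirror images of one molecule, which a drawing without stereo marks does not show: the step is degenerate.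

Now, what do we write down when a colleague asks how high the barrier is? Which kind of energy do we mean? How far does the number move from one kind to the next? What happens on the same geometries at other levels, and what happens with a continuum solvent? We need a convention before we can answer. What follows is electronic energy at ωB97M-V/def2-TZVP on geometries from B3LYP-D3(BJ)/def2-SVP in the gas phase wherever nothing else is named, with each barrier counted from the reactant at its lowest located minimum.

On that footing the step has a barrier in electronic energy above the reactant at its lowest located minimum at ωB97M-V/def2-TZVP//B3LYP-D3(BJ)/def2-SVP in the gas phase that comes to 14.2 kcal/mol.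

Let us go through the kinds of energy one at a time. Zero-point energy comes in here, and the step shows a barrier in electronic energy with zero-point energy above the reactant at its lowest located minimum at ωB97M-V/def2-TZVP//B3LYP-D3(BJ)/def2-SVP in the gas phase that comes to 13.6 kcal/mol.

Enthalpy is next, with a barrier in enthalpy above the reactant at its lowest located minimum at ωB97M-V/def2-TZVP//B3LYP-D3(BJ)/def2-SVP in the gas phase that comes to 13.1 kcal/mol. Back at the level of the geometries, going from electronic energy to enthalpy at B3LYP-D3(BJ)/def2-SVP in the gas phase lowers the barrier, counted from the reactant at its lowest located minimum, by 1.1 kcal/mol.

Free energy in the plain harmonic treatment gives a barrier in free energy (harmonic, 1 atm) above the reactant at its lowest located minimum at ωB97M-V/def2-TZVP//B3LYP-D3(BJ)/def2-SVP in the gas phase that comes to 14.8 kcal/mol. Back at the level of the geometries once more, going from electronic energy to free energy (harmonic, 1 atm) at B3LYP-D3(BJ)/def2-SVP in the gas phase moves the barrier, counted from the reactant at its lowest located minimum, by 0.6 kcal/mol, which counts as about the same.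

What about the soft vibrations? The treatment of low modes after Grimme gives each vibration an entropy between that of a harmonic oscillator and that of a free rotor, closer to the rotor the softer the vibration, and it leaves zero-point energy and enthalpy harmonic. With that treatment we write a barrier in free energy (low modes after Grimme, 1 atm) above the reactant at its lowest located minimum at ωB97M-V/def2-TZVP//B3LYP-D3(BJ)/def2-SVP in the gas phase that comes to 14.4 kcal/mol.

The standard state is the remaining choice. The harmonic treatment now gives a barrier in free energy (harmonic, 1 M) above the reactant at its lowest located minimum at ωB97M-V/def2-TZVP//B3LYP-D3(BJ)/def2-SVP in the gas phase that comes to 14.8 kcal/mol. The Grimme treatment gives a barrier in free energy (low modes after Grimme, 1 M) above the reactant at its lowest located minimum at ωB97M-V/def2-TZVP//B3LYP-D3(BJ)/def2-SVP in the gas phase that comes to 14.4 kcal/mol.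

Now we hold the structures fixed and change the level. The barrier in electronic energy above the reactant at its lowest located minimum in the gas phase, always with the saddle point and the minima on both sides as optimised at B3LYP-D3(BJ)/def2-SVP, comes to 13.7 kcal/mol at B3LYP-D3(BJ)/def2-SVP, 14.8 kcal/mol at B3LYP-D3(BJ)/6-31G(d), 11.8 kcal/mol at M06-2X/6-31G(d) and 14.2 kcal/mol at ωB97M-V/def2-TZVP.

We can also read two of these against the level that produced the geometries. Set against B3LYP-D3(BJ)/def2-SVP, B3LYP-D3(BJ)/6-31G(d)//B3LYP-D3(BJ)/def2-SVP raises the barrier, counted from the reactant at its lowest located minimum, by 1.1 kcal/mol, both in electronic energy in the gas phase. Set against B3LYP-D3(BJ)/def2-SVP, M06-2X/6-31G(d)//B3LYP-D3(BJ)/def2-SVP lowers the barrier, counted from the reactant at its lowest located minimum, by 1.9 kcal/mol, both in electronic energy in the gas phase.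

Last come the continuum models, two for each of two solvents. For the first solvent, going from the gas phase to a conductor-like polarizable continuum model of acetonitrile at B3LYP-D3(BJ)/def2-SVP, in electronic energy, moves the barrier, counted from the reactant at its lowest located minimum, by 0.0 kcal/mol, which counts as about the same, and going from the gas phase to the SMD (solvation model based on density) continuum model of acetonitrile at B3LYP-D3(BJ)/def2-SVP, in electronic energy, moves the barrier, counted from the reactant at its lowest located minimum, by 0.0 kcal/mol, which counts as about the same. For the second, going from the gas phase to a conductor-like polarizable continuum model of toluene at B3LYP-D3(BJ)/def2-SVP, in electronic energy, moves the barrier, counted from the reactant at its lowest located minimum, by 0.0 kcal/mol, which counts as about the same, and going from the gas phase to the SMD (solvation model based on density) continuum model of toluene at B3LYP-D3(BJ)/def2-SVP, in electronic energy, moves the barrier, counted from the reactant at its lowest located minimum, by 0.1 kcal/mol, which counts as about the same.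

Where does the step lead? The path has a reaction energy in electronic energy between the minima at the two ends of the path at B3LYP-D3(BJ)/def2-SVP in the gas phase that comes to 0.0 kcal/mol. The step has a reaction energy in electronic energy between the minima at the two ends of the path at ωB97M-V/def2-TZVP//B3LYP-D3(BJ)/def2-SVP in the gas phase that comes to 0.0 kcal/mol.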